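Let us begin with what stands on the board, and take our time over it. We write the step as `CCOC(=O)[N-:3]/[N+:4](C)=[N:5]/C.CC(=O)[C:1]#[CH:6]>>CCOC(=O)[N:3]1[N:4](C)[N:5](C)[CH:6]=[C:1]1C(C)=O`.

On the left partner, N3 carries the ethoxycarbonyl group and a formal negative charge. Its neighbour N4 carries a methyl group and a formal positive charge, and N5, doubly bonded to N4 as drawn, carries the second methyl group. On the right partner, C1 carries the acetyl group, while C6 at the other end of the triple bond carries only its hydrogen. The two reacting ends of the nitrogen chain are therefore N3 and N5, with N4 in the middle, and the two reacting atoms of the alkyne are C1 and C6.

As drawn, from left to right, this step is a 1,3-dipolar cycloaddition of an azimine to an alkyne.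

Reading across the arrow, two bonds form: N5-C6 and N3-C1. As drawn, N5-N4 drops to a single bond and C6-C1 drops to a double bond. The ring in the drawn product has five members, and the formal charges of the left partner are gone from that drawing.

Now we need our conventions on the board. For the walk along the path, energies are given in electronic energy at B3LYP-D3(BJ)/def2-SVP in the gas phase, unless something else is named, and a barrier is counted from the complex of the two partners. By bond order is meant the Wiberg bond order in the IAO basis.

We go from the reactant end toward the product end and keep our eyes on those two pairs of atoms.

Where does the transition state lie? The transition state lies at 35% of the stretch of the path in which the bonds change. Judged by how far the bond changes have come, the transition state is early.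

Let us look at N5 and C6 at that place, and at N3 and C1. 35% into the stretch of the path in which the bonds change, the electronic energy at B3LYP-D3(BJ)/def2-SVP in the gas phase stands at 11.5 kcal/mol above the complex of the two partners; N5-C6 is 1.94 Å long (bond order 0.44), N3-C1 is 2.40 Å long (0.19).

How high is the barrier? The calculation finds a barrier in electronic energy above the complex of the two partners at B3LYP-D3(BJ)/def2-SVP in the gas phase that comes to 11.5 kcal/mol. Beside it stands a barrier in electronic energy above the complex of the two partners at ωB97M-V/def2-TZVP//B3LYP-D3(BJ)/def2-SVP in the gas phase that comes to 17.2 kcal/mol.

Do N5-C6 and N3-C1 change together or one after the other? Along the path N5-C6 changes before N3-C1.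

In how many stages do the bonds change? Along the path the bonds change in one stage.

Now we return to the same atoms, N5 with C6 and N3 with C1, toward the close of the stretch.

97% into the stretch of the path in which the bonds change, the electronic energy at B3LYP-D3(BJ)/def2-SVP in the gas phase stands at 33.1 kcal/mol below the complex of the two partners; N5-C6 is 1.41 Å long (bond order 1.10), N3-C1 is 1.56 Å long (0.92).

The point at 97% of that stretch is not the path's end: its energy stands 23.7 kcal/mol above the minimum at the product end of the path.

The calculation gives a reaction energy in electronic energy between the minima at the two ends of the path at B3LYP-D3(BJ)/def2-SVP in the gas phase that comes to -56.8 kcal/mol.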